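What changes in this step, atom by atom, and what can I carry over to another step like it?

Start with the groups on the reacting atoms in `CCC[C:6]#[N+:5][S-:8].c1coc([CH:3]=[CH2:7])c1>>CCC[C:6]1=[N:5][S:8][CH2:7][C@H:3]1c1ccco1`: a propyl chain sits on C6, a furan ring on C3, two hydrogens on C7, and S8 carries nothing but its bond to N5. As drawn, from left to right, this step is a 1,3-dipolar cycloaddition of a nitrile sulfide to an alkene.

The left side holds two molecules. One has C6 triple-bonded to N5, with a positive formal charge on N5 and a negative formal charge on S8. The other is a furan whose ring carbon next to the ring oxygen carries a vinyl group, in which C3 is double-bonded to C7 and also bears one hydrogen.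

The right side holds one molecule, and it has no formal charges. Its new ring is five-membered, with nitrogen and sulfur as neighbours. Two bonds are new: C6-C3 forms, and S8-C7 forms. No drawn bond is gone outright. C3-C7 drops to a single bond, and C6-N5 is drawn double on the product side. In the product, C3 is a stereocentre, drawn with one definite configuration.

Both levels are run on one set of geometries, from B3LYP-D3(BJ)/def2-SVP; by reaction energy is meant the difference between the separate, relaxed molecules of the two sides; the comparison is of electronic energies in the gas phase. This step's reaction energy reads -29.3 kcal/mol at B3LYP/def2-SVP and -39.1 kcal/mol at B3LYP-D3(BJ)/def2-SVP; the shift is -9.8 kcal/mol. For this class (792 counted steps), the shift has its median at -10.1 kcal/mol; -11.9 kcal/mol to -8.1 kcal/mol holds eight of ten; this step is among those counted and lies inside that span. Given a further step of the class, the reaction energy at B3LYP-D3(BJ)/def2-SVP is estimated as the one at B3LYP/def2-SVP less 10.1 kcal/mol, give or take 2.0 kcal/mol, that span's farthest reach from its median; the margin tells how well the one level can stand in for the other in this class, not how accurate either is. For this step the rule yields -29.3 kcal/mol less 10.1 kcal/mol, that is -39.4 kcal/mol; the calculation at B3LYP-D3(BJ)/def2-SVP has -39.1 kcal/mol, a gap of 0.3 kcal/mol, inside the margin. With the geometries unchanged, a better level, ωB97M-V/def2-TZVP, gives this step a reaction energy of -47.0 kcal/mol.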